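`c1ccc([C:2]#[N+:7][S-:6])cc1.FC(F)(F)OC[C:4]#[CH:3]>>FC(F)(F)OC[c:4]1[c:2](-c2ccccc2)[n:7][s:6][cH:3]1`

`c1ccc([C:2]#[N+:7][S-:6])cc1.COC(=O)CC[C:4]#[CH:3]>>COC(=O)CC[c:4]1[c:2](-c2ccccc2)[n:7][s:6][cH:3]1`

Read from left to right, both reactions drawn here are of one class: each is a 1,3-dipolar cycloaddition of a nitrile sulfide to an alkyne.

Both reactions start from the same dipole, benzonitrile sulfide: a phenyl ring on C2, C2 triple-bonded to N7, and N7 bonded to S6, with a formal plus charge on N7 and a formal minus charge on S6. Both partners are terminal alkynes, with hydrogen on C3 and a methylene carbon on C4. In both reactions two bonds form: C2-C4, which joins the carbon of the dipole to the inner alkyne carbon, and S6-C3, which joins sulfur to the end carbon of the alkyne. No bond breaks outright. C2-N7 and C4-C3 are drawn triple in the reactants and as ring bonds in the products. Nitrogen and sulfur stay bonded to each other.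

The one change lies on the methylene carbon attached to C4. In the trifluoromethoxy member, that methylene carries the trifluoromethoxy group through its oxygen. In the (methoxycarbonyl)methyl member, it carries a second methylene that ends in the methyl ester. The changed group sits not on a reacting atom, but on an atom next to one.

Each product is a five-membered ring of one sulfur, one nitrogen and three carbons. One ring carbon holds the phenyl ring, the carbon beside it holds the methylene with its group, and the third keeps its hydrogen.

Two barriers that lie 1.0 kcal/mol or less apart count as too close to call; both kinds of energy rest on the geometries computed at B3LYP-D3(BJ)/def2-SVP, and the harmonic frequencies are computed there too; the level B3LYP-D3(BJ)/def2-SVP and the gas phase apply to every barrier here; for either member a barrier is the height above the separated molecules; the free energies are for 298.15 K, each molecule taken as an ideal gas at 1 atm; two freely moving molecules have become one body at the saddle point, which trades translation and rotation for vibration, and the free energy counts this trade where the electronic energy does not.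

In electronic energy, the trifluoromethoxy member has a barrier of 6.1 kcal/mol and the (methoxycarbonyl)methyl member one of 7.3 kcal/mol: the two lie 1.2 kcal/mol apart, and the trifluoromethoxy member has the lower barrier.

The barriers in free energy are 17.9 kcal/mol for the trifluoromethoxy member and 21.6 kcal/mol for the (methoxycarbonyl)methyl member: the two lie 3.7 kcal/mol apart, and the trifluoromethoxy member has the lower barrier.

Going from electronic energy to free energy, the barrier of the trifluoromethoxy member moves by +11.8 kcal/mol, that of the (methoxycarbonyl)methyl member by +14.3 kcal/mol; with its sign, as the (methoxycarbonyl)methyl member's barrier less the trifluoromethoxy member's, the gap reads +1.2 kcal/mol and then +3.7 kcal/mol: a move of 2.5 kcal/mol.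

For the 343 pairs counted in this class, which 273 reactions make up, a single barrier moves by a median of 11.8 kcal/mol, the gap of a pair by a median of 0.4 kcal/mol, signs left aside; eight of ten gaps stay within 1.0 kcal/mol; of the 116 pairs whose gap is called in electronic energy, the order in free energy is the same in 84, the reverse in none and too close to call in 32; this pair is among those counted.

For a further pair of this class, carry the gap over from electronic energy to free energy unchanged and allow 1.0 kcal/mol, which covers eight cases of ten; against a gap's 0.4 kcal/mol, a barrier's own median move is 11.8 kcal/mol: twice as much or more; these numbers leave aside how near the harmonic treatment comes to the truth.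

This pair's own move of the gap, 2.5 kcal/mol, lies beyond the 1.0 kcal/mol that covers eight cases of ten; the order of the two holds, with the trifluoromethoxy member the lower in electronic energy as in free energy.

How often such an estimate holds was counted on some computed cases of the class; for further cases it may hold less often.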